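`CC(=O)c1ccc([C:5](C)(C)[C:9](=[O:1])[N-:2][Cl:4])cc1`

The anion has chlorine on nitrogen: Cl4 sits on N2, and N2 bears the formal negative charge. N2 is bonded to the carbonyl carbon C9, and C9 holds O1 as its carbonyl oxygen. C9 is also bonded to C5, a carbon that bears two methyl groups and a benzene ring. That ring carries an acetyl group para to C5. The step as drawn is `CC(=O)c1ccc([C:5](C)(C)[C:9](=[O:1])[N-:2][Cl:4])cc1>>CC(=O)c1ccc([C:5](C)(C)[N:2]=[C:9]=[O:1])cc1.[Cl-:4]`. As drawn, from left to right, this step is a Hofmann rearrangement of an N-haloamide anion to an isocyanate and a halide ion.

Comparing the two sides of the arrow gives the bonds at stake. C5-N2 is the new bond. C5-C9 is lost, and so is N2-Cl4, with Cl4 ending up as a chloride ion that carries the negative charge. C9-N2 rises to a double bond, and C9 now stands between N2 and O1 in the isocyanate group. The two methyl groups, the ring and the acetyl group appear on both sides of the arrow, with C5 still holding the methyl groups and the ring. So C5 trades C9 for N2 as a partner.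

Now the path, from the anion onward. The level is B3LYP-D3(BJ)/ma-def2-SVP (with p functions on hydrogen) in a conductor-like polarizable continuum model of water, the energies are given in electronic energy and a barrier is counted from the minimum at the reactant end of the path, unless something else is named; the geometries were optimised in that medium too. Bond orders are Wiberg bond orders in the IAO basis. The atoms to look at on the climb are N2, C5 and Cl4. At 25% of the stretch of the path in which the bonds change, the electronic energy at B3LYP-D3(BJ)/ma-def2-SVP (with p functions on hydrogen) in a conductor-like polarizable continuum model of water is 12.5 kcal/mol above the minimum at the reactant end of the path, with C5-N2 at 2.28 Å (bond order 0.15), C5-C9 at 1.77 Å (0.60), N2-Cl4 at 2.30 Å (0.47).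

Where does the transition state lie along this stretch? The transition state comes at 30% of the stretch of the path in which the bonds change. And how high does the climb go? The calculation gives a 13.0 kcal/mol barrier above the minimum at the reactant end of the path, in electronic energy at B3LYP-D3(BJ)/ma-def2-SVP (with p functions on hydrogen) in a conductor-like polarizable continuum model of water. A second figure for the same climb is a 21.9 kcal/mol barrier above the minimum at the reactant end of the path, in electronic energy at ωB97M-V/def2-TZVP//B3LYP-D3(BJ)/ma-def2-SVP (with p functions on hydrogen) in a conductor-like polarizable continuum model of water.

Is that transition state early, central or late? Early or late is judged here by the bond orders: on average the three forming and breaking bonds have come 40% of their way at the transition state (early under 40%, late over 60%), which makes it central; the place on the way, in per cent of the stretch, is a second measure.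

How does N2-Cl4 stand against the other two bonds at that point? N2-Cl4 is further along than C5-N2 at the transition state, and N2-Cl4 is further along than C5-C9 at the transition state.

Do the bonds change together or one after the other? Along the path N2-Cl4 changes before C5-N2, and along the path C5-C9 changes before C5-N2. How far along the stretch does each bond reach the middle of its change? N2-Cl4 has made half of its change by 26% of the stretch of the path in which the bonds change, C5-C9 has made half of its change by 34% of that stretch, and C5-N2 has made half of its change by 60% of that stretch. The path has a single stage.

The bond to look at now is C5-N2, with C5-C9 and N2-Cl4 beside it. At 73% of the stretch of the path in which the bonds change, the electronic energy at B3LYP-D3(BJ)/ma-def2-SVP (with p functions on hydrogen) in a conductor-like polarizable continuum model of water is 16.5 kcal/mol below the minimum at the reactant end of the path, with C5-N2 at 1.79 Å (bond order 0.64), C5-C9 at 2.19 Å (0.10), N2-Cl4 at 2.92 Å (0.01). From the point at 73% of that stretch the energy has 31.9 kcal/mol yet to fall to the minimum at the product end of the path. The calculation arrives at a reaction energy that comes to -48.4 kcal/mol between the minima at the two ends of the path, in electronic energy at B3LYP-D3(BJ)/ma-def2-SVP (with p functions on hydrogen) in a conductor-like polarizable continuum model of water. With the geometries unchanged, a better level, ωB97M-V/def2-TZVP, gives this step a reaction energy of -40.7 kcal/mol.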